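`C[Si](C)(C)C[C:5](=O)[O:9]/[CH:1]=[CH:6]\[CH:8]=[N:4]\C>>C[Si](C)(C)C[C:5](=O)[N:4](C)/[CH:8]=[CH:6]\[CH:1]=[O:9]`

`C/[N:4]=[CH:8]/[CH:6]=[CH:1]\[O:9][C:5](=O)C1CC1>>C[N:4](/[CH:8]=[CH:6]\[CH:1]=[O:9])[C:5](=O)C1CC1`

The two reactions shown share their class: either one, taken from left to right as drawn, is a 1,5-shift of an acyl group from oxygen to nitrogen.

Both reactions share one backbone: a chain of O9, C1, C6, C8 and N4, with a methyl group on N4. On both left-hand sides, C1 is double-bonded to C6 and C8 is double-bonded to N4, and the acyl carbon C5 hangs on O9 as part of an ester. On both right-hand sides, C5 stands on N4 as part of an amide, and the chain ends in an aldehyde at C1. The new bond is N4-C5, and O9-C5 is lost. C1-O9 rises to a double bond, and so does C8-C6. C6-C1 drops to a single bond, and so does N4-C8. The one group that differs is the group on C5. In the (trimethylsilyl)methyl member it is joined to C5 through its methylene carbon. In the cyclopropyl member it is a three-membered carbon ring joined to C5 through one ring carbon. On each side of both reactions the group sits directly on C5, an atom whose bonds change: on the left-hand side C5 is bonded to O9, on the right-hand side to N4.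

The reaction energies compared come from the single level B3LYP-D3(BJ)/def2-SVP, for the gas phase; structures are not part of the comparison: reactants and products are those of B3LYP-D3(BJ)/def2-SVP, and so are the harmonic frequencies; which member has the lower, that is the more negative, reaction energy is said only for differences above 1.0 kcal/mol; a reaction energy is, for both members, the difference between the reactant and the product, each at its lowest located minimum, left-hand side subtracted from right-hand side; each free energy is that of ideal gases at 1 atm and 298.15 K.

In electronic energy, -6.1 kcal/mol is computed as the reaction energy of the (trimethylsilyl)methyl member, -8.3 kcal/mol as that of the cyclopropyl member: the cyclopropyl member is lower in reaction energy by 2.2 kcal/mol.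

The (trimethylsilyl)methyl member's reaction energy in free energy amounts to -4.3 kcal/mol, the cyclopropyl member's to -6.9 kcal/mol: the cyclopropyl member is lower in reaction energy by 2.6 kcal/mol.

The cyclopropyl member's reaction energy less the (trimethylsilyl)methyl member's equals the energy of an exchange on paper, in which the cyclopropyl member's reaction runs forwards and the (trimethylsilyl)methyl member's backwards.

The shifts from electronic energy to free energy are +1.8 kcal/mol (the (trimethylsilyl)methyl member) and +1.4 kcal/mol (the cyclopropyl member); the difference between the two changes by 0.4 kcal/mol, from -2.2 kcal/mol to -2.6 kcal/mol.

For this class the count runs over 169 pairs, which draw on 148 reactions: signs aside, the median is 1.5 kcal/mol for a reaction energy's shift and 0.6 kcal/mol for a difference's change, and 1.1 kcal/mol bounds the change in eight pairs out of ten; a lower member can be named in electronic energy in 108 pairs: in free energy the same member is lower in 98, the other in none, and the call is too close in 10; this pair is one of the pairs counted for the class.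

For one more pair from the class, carry the difference in electronic energy over unchanged; eight times out of ten the difference in free energy lies within 1.1 kcal/mol of that; the lower member stays the lower in 98 of 108 pairs that can be ranked; one reaction energy alone shifts by 1.5 kcal/mol in the median, at least double the 0.6 kcal/mol of a difference; whether the harmonic treatment is right in itself, these counts do not say.

In this pair the difference changes by 0.4 kcal/mol, within the rule's 1.1 kcal/mol; the ranking is the same both times: the cyclopropyl member lies lower in electronic energy and in free energy.

How often such an estimate holds was counted on some computed cases of the class; for further cases it may hold less often.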